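Student: How high is the barrier of this step, and how far does the number differ from one level of theory to another?

Tutor: Let us start with the bonds in `CC[N+:4](=[CH2:2])[O-:1].CCCC[C:3]#[CH:7]>>CCCC[C:3]1=[CH:7][O:1][N:4](CC)[CH2:2]1`. Two bonds have to be made, C2-C3 and O1-C7. In the left-hand molecule, C2 is the methylene end bonded to N4, and O1 is the oxygen on that same nitrogen. In the other molecule, C3 carries the butyl chain and C7 is the terminal carbon of the triple bond. In the same step, C2-N4 drops to a single bond and C3-C7 drops to a double bond. N4 and O1 carry formal charges on the left and none on the right. Now read around the product: C3, C7, O1, N4 and C2 make up a ring of five atoms, with the ethyl group on N4 and the butyl chain on C3.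

As drawn, from left to right, this step is a 1,3-dipolar cycloaddition of a nitrone to an alkyne.

Now to your question. The saddle point and the minima on both sides were optimised at B3LYP-D3(BJ)/def2-SVP. Each of the other two levels is a single point on those same structures. How high does the saddle point stand above the separated molecules at each level? What reaction energy does each level give? And how large is the shift in the barrier against the geometry's own level?

Before any number, one convention: unless the sentence names something else, read every energy as electronic energy at B3LYP-D3(BJ)/def2-SVP in the gas phase and every barrier as measured from the separated molecules. We begin where the geometry was found, with a barrier of 10.8 kcal/mol at B3LYP-D3(BJ)/def2-SVP in the gas phase, in electronic energy, above the separated molecules. Then comes the first single point, with a barrier of 16.8 kcal/mol at M06-2X/def2-TZVP//B3LYP-D3(BJ)/def2-SVP in the gas phase, in electronic energy, above the separated molecules. The second single point gives a barrier of 15.8 kcal/mol at ωB97M-V/def2-TZVP//B3LYP-D3(BJ)/def2-SVP in the gas phase, in electronic energy, above the separated molecules.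

Now look at the whole reaction, from the two molecules on the left to the ring on the right. The starting entry is a -47.8 kcal/mol reaction energy at B3LYP-D3(BJ)/def2-SVP in the gas phase, in electronic energy, between the separate, relaxed molecules of the two sides. The first single point gives a -45.0 kcal/mol reaction energy at M06-2X/def2-TZVP//B3LYP-D3(BJ)/def2-SVP in the gas phase, in electronic energy, between the separate, relaxed molecules of the two sides. The second one gives a -47.4 kcal/mol reaction energy at ωB97M-V/def2-TZVP//B3LYP-D3(BJ)/def2-SVP in the gas phase, in electronic energy, between the separate, relaxed molecules of the two sides.

That leaves the shifts in the barrier, taken in the same order. For the first single point, from B3LYP-D3(BJ)/def2-SVP to M06-2X/def2-TZVP//B3LYP-D3(BJ)/def2-SVP the barrier, counted from the separated molecules, rises by 6.0 kcal/mol; both barriers are in electronic energy in the gas phase. For the second, from B3LYP-D3(BJ)/def2-SVP to ωB97M-V/def2-TZVP//B3LYP-D3(BJ)/def2-SVP the barrier, counted from the separated molecules, rises by 5.0 kcal/mol; both barriers are in electronic energy in the gas phase.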